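Start with the drawing: `c1(ccccc1)CNCc1cccc(NC(=O)NC[C:6]#[CH:3])c1.O(C)c1ccc(cc1)[N:4]=[N+:9]=[N-:2]>>O=C(Nc1cccc(CNCc2ccccc2)c1)NC[c:6]1[n:2][n:9][n:4]([cH:3]1)-c1ccc(OC)cc1`. C3 is the terminal alkyne carbon and carries a hydrogen. C6, its neighbour, carries the methylene that joins the urea arm. The other urea nitrogen carries a phenyl ring, and that ring bears the benzylamine part. On the azide, N4 is the nitrogen bonded to the anisyl ring, N9 is the central nitrogen and N2 is the terminal one. The methoxy group stands para to N4 on the ring.

This is a cycloaddition of an azide to a terminal alkyne that gives the 1,4-triazole. Two bonds form, C3-N4 and C6-N2, and the product holds both in its triazole ring.

What should this cost? The forecaster had the drawings, the bonds that change, the method and the questions, but no number. The forecaster reasoned that the barrier would come mainly from bending the azide and the alkyne. It thought early orbital interaction would repay that bending only in part. It also thought an unactivated alkyne would offer no strong polar assistance. The forecaster judged that the para-methoxy group should change little. The forecaster expected the flexible chain and the urea hydrogens to add weak contact with the azide in the gas phase, and it reasoned that this should pull the barrier slightly below that of a small model.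

The forecaster reasoned that so strongly downhill a step should have an early transition state, with both forming bonds long. It expected C3-N4 to be the more advanced bond, since C3 should be unhindered and N4 should be the more electron-rich centre of the bending dipole. It expected C6-N2 to be the less advanced bond, since C6 bears the substituent.

Next question: how high is the step?

The origin of geometries and energies is the neural network potential OrbMol v2. The potential imitates ωB97M-V/def2-TZVPD. A small network taught on like steps at the potential's target DFT level corrected both geometries and energies.

Now the saddle point: how long are the two forming bonds? GFN2-xTB yielded the Wiberg bond orders and the charges. The optimised structure has 2.11 Å for C3-N4 and 2.15 Å for C6-N2 in the transition structure. The guess of 2.13 Å for C3-N4 came out 0.02 Å too long. For the bond at the substituted carbon, the guess of 2.24 Å for C6-N2 was 0.09 Å too long.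

What do the bond orders say? The forming pair shows C3-N4 with a bond order of 0.27 and C6-N2 with a bond order of 0.28. On the alkyne side sits C3-C6 with a bond order of 2.57; on the azide side sit N4-N9 with a bond order of 1.43 and N9-N2 with a bond order of 2.08. Set beside the saddle point, the computation finds C3-N4 of length 1.35 Å at the path's product end and a C6-N2 distance of 1.36 Å at the product end of the path.

Energies are gas-phase electronic energy, measured from the separated molecules. The climb comes out as a barrier of 17.6 kcal/mol. The blind forecast of 18.0 kcal/mol for the barrier was 0.4 kcal/mol too high. For the step as a whole, the calculation shows a -73.5 kcal/mol reaction energy, between the separated, relaxed molecules of the two sides. The path began from a single initial conformer.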